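Two ions stand on the left of the arrow, `C[O-:2]` and `CC(C)[CH2:3][S+:6](C)C`. The oxygen O2 carries the negative charge and one methyl group. The sulfur S6 carries the positive charge and three carbon groups: two methyl groups and the methylene carbon C3. The other neighbour of C3 is a carbon that bears two methyl groups and one hydrogen.

The step as drawn is `C[O-:2].CC(C)[CH2:3][S+:6](C)C>>CC(C)[CH2:3][O:2]C.C[S:6]C`. Comparing the two sides, O2-C3 forms and C3-S6 breaks, so the methylene carbon exchanges sulfur for oxygen.

The step drawn here, read from left to right, is a bimolecular nucleophilic substitution at an onium salt by an anion.

What could be expected from these structures alone? The forecaster reasoned that a small and strongly basic alkoxide would be a good attacking group for a primary carbon. It judged that the sulfonium group should depart readily as a stable neutral sulfide. It expected a strong attraction between anion and cation, and it thought that desolvation on approach would offset part of that attraction. The one retarding feature was expected to be the branching next to C3, which would obstruct the approach of the oxygen and add to the barrier. The forecaster reasoned that charge neutralisation and the strength of the new carbon-oxygen bond would govern the reaction energy.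

What does the calculation make of the climb? For all that comes now, the level is ωB97M-V/def2-TZVP//B3LYP-D3(BJ)/ma-def2-SVP (with p functions on hydrogen) in a conductor-like polarizable continuum model of acetonitrile, the energies are given in electronic energy and a barrier is counted from the separated molecules, unless something else is named; the geometries were optimised in that medium too. The climb to the saddle point comes out as a 7.0 kcal/mol barrier in electronic energy above the separated molecules at ωB97M-V/def2-TZVP//B3LYP-D3(BJ)/ma-def2-SVP (with p functions on hydrogen) in a conductor-like polarizable continuum model of acetonitrile. As for that height, the blind forecast of 11.0 kcal/mol for the barrier in electronic energy above the separated molecules at ωB97M-V/def2-TZVP//B3LYP-D3(BJ)/ma-def2-SVP (with p functions on hydrogen) in a conductor-like polarizable continuum model of acetonitrile was 4.0 kcal/mol too high.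

From where is that climb counted? The same saddle point also carries a 17.2 kcal/mol barrier in electronic energy above the complex of the two partners at ωB97M-V/def2-TZVP//B3LYP-D3(BJ)/ma-def2-SVP (with p functions on hydrogen) in a conductor-like polarizable continuum model of acetonitrile.

What happens when the geometries stay and the method of the energy changes? With the saddle point and the minima on both sides kept as optimised at B3LYP-D3(BJ)/ma-def2-SVP (with p functions on hydrogen), the barrier in electronic energy above the separated molecules in a conductor-like polarizable continuum model of acetonitrile comes to 6.3 kcal/mol at B3LYP-D3(BJ)/ma-def2-SVP (with p functions on hydrogen), 4.3 kcal/mol at B3LYP-D3(BJ)/def2-TZVP, 7.5 kcal/mol at M06-2X/def2-TZVP, 9.0 kcal/mol at ωB97X-D/def2-TZVP and 7.0 kcal/mol at ωB97M-V/def2-TZVP.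

Where does the step lead? Two neutral molecules stand on the right of the arrow, `COCC(C)C` and `CSC`, and the charges of the two ions are gone. The step has a -47.5 kcal/mol reaction energy in electronic energy between the separate, relaxed molecules of the two sides at ωB97M-V/def2-TZVP//B3LYP-D3(BJ)/ma-def2-SVP (with p functions on hydrogen) in a conductor-like polarizable continuum model of acetonitrile. The blind forecast of -48.0 kcal/mol for the reaction energy in electronic energy between the separate, relaxed molecules of the two sides at ωB97M-V/def2-TZVP//B3LYP-D3(BJ)/ma-def2-SVP (with p functions on hydrogen) in a conductor-like polarizable continuum model of acetonitrile was 0.5 kcal/mol too low, which counts as a hit. The path has a -40.2 kcal/mol reaction energy in electronic energy between the minima at the two ends of the path at ωB97M-V/def2-TZVP//B3LYP-D3(BJ)/ma-def2-SVP (with p functions on hydrogen) in a conductor-like polarizable continuum model of acetonitrile. The same path shows a -37.6 kcal/mol reaction energy in electronic energy between the minima at the two ends of the path at B3LYP-D3(BJ)/ma-def2-SVP (with p functions on hydrogen) in a conductor-like polarizable continuum model of acetonitrile.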